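`O=[C:1]1[CH2:9][C@H:3](c2ccco2)[CH2:6]1`

Which bonds are made and broken at C1, C9, C3 and C6 can be read from the labels of the reaction `O=[C:1]1[CH2:9][C@H:3](c2ccco2)[CH2:6]1>>O=[C:1]=[CH2:9].c1coc([CH:3]=[CH2:6])c1`. The step drawn here, read from left to right, is a [2+2] cycloreversion of a cyclobutanone to a ketene and an alkene. Two bonds break, C9-C3 and C6-C1. No bond on the product side joins a pair of atoms that were unbonded in the reactant; C9-C1 rises to a double bond, and C3-C6 rises to a double bond. The reactant `O=[C:1]1[CH2:9][CH:3](c2ccco2)[CH2:6]1` is a four-membered ring of carbons, running C1, C9, C3, C6 and back to C1. C1 carries the carbonyl oxygen, and C9 and C6, its two ring neighbours, are methylene carbons. C3 bears one hydrogen and a furan ring, attached through the furan carbon next to the ring oxygen. The product side holds two separate molecules. The ketene `[CH2:9]=[C:1]=O` is the chain of oxygen, C1 and C9, with C9 as its methylene end. The alkene `[CH2:6]=[CH:3]c1ccco1` joins C3 and C6, with C6 as its methylene end and the furan ring on C3. Each reaction energy is taken between the separate, relaxed molecules of the two sides; all energies are electronic energies in the gas phase; the geometries come from B3LYP-D3(BJ)/def2-SVP and stay the same at both levels. For this step the calculation gives a reaction energy of 21.4 kcal/mol at M06-2X/def2-TZVP and of 24.3 kcal/mol at ωB97M-V/def2-TZVP: the reaction energy shifts by +2.9 kcal/mol. Within the class, over 53 counted steps, the shift has a median of +2.3 kcal/mol, eight of ten from +2.0 kcal/mol to +2.7 kcal/mol; among those counted, this step lies over that span. For a further step in this class, its reaction energy at M06-2X/def2-TZVP plus 2.3 kcal/mol stands for the one at ωB97M-V/def2-TZVP, with a margin of 0.4 kcal/mol, as far as that span reaches from the median; the margin tells how well the one level can stand in for the other in this class, not how accurate either is. This step by the rule: 21.4 kcal/mol plus 2.3 kcal/mol comes to 23.7 kcal/mol, where ωB97M-V/def2-TZVP gives 24.3 kcal/mol; the difference, 0.6 kcal/mol, is outside the margin.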